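Student: How high is the barrier for `Fc1ccc([N:9]=[N+:1]=[N-:8])cc1.C/[CH:5]=[CH:4]/[N+](=O)[O-]>>C[C@@H:5]1[N:9](c2ccc(F)cc2)[N:1]=[N:8][C@H:4]1[N+](=O)[O-]`, and how much does that number depend on the level of theory?

Tutor: Two bonds have to be made, N9-C5 and N8-C4, and none has to be broken outright; C5-C4 and N9-N1 each drop to a single bond. Now read the atoms. N9 is the azide nitrogen that carries the fluorophenyl ring, N1 is the central nitrogen with the formal positive charge, and N8 is the far end with the formal negative charge. On the alkene, C5 carries the methyl group and C4 carries the nitro group. So the nitrogen bearing the ring bonds to the carbon bearing the methyl group, and the terminal nitrogen bonds to the carbon bearing the nitro group. Three nitrogens and two carbons close into a five-membered ring in the product.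

The step drawn here, read from left to right, is a 1,3-dipolar cycloaddition of an azide to an alkene.

The drawing leaves questions open. How high is the barrier to this step? What energy separates its two sides? And what does each of the other levels give for these two quantities?

To answer, we need a level of theory. Here the level is B3LYP-D3(BJ)/def2-SVP in the gas phase, energies are told in electronic energy and a barrier is measured from the separated molecules, save where something else is named. The saddle point and the minima on both sides were optimised at B3LYP-D3(BJ)/def2-SVP, and every other level here is a single-point energy on those structures.

The climb to the saddle point comes out as a barrier of 11.4 kcal/mol at B3LYP-D3(BJ)/def2-SVP in the gas phase, in electronic energy, above the separated molecules. Across the whole step, from the azide and the alkene to the ring, the calculation has a reaction energy of -24.5 kcal/mol at B3LYP-D3(BJ)/def2-SVP in the gas phase, in electronic energy, between the separate, relaxed molecules of the two sides.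

Now take the other levels in turn. Leave the saddle point and the minima as they are, and evaluate their energies anew. What barrier appears? This single-point calculation gives a barrier of 11.1 kcal/mol at PBE0-D3(BJ)/def2-SVP//B3LYP-D3(BJ)/def2-SVP in the gas phase, in electronic energy, above the separated molecules. For the two sides of the step, the same evaluation yields a reaction energy of -31.9 kcal/mol at PBE0-D3(BJ)/def2-SVP//B3LYP-D3(BJ)/def2-SVP in the gas phase, in electronic energy, between the separate, relaxed molecules of the two sides. Set against B3LYP-D3(BJ)/def2-SVP, PBE0-D3(BJ)/def2-SVP//B3LYP-D3(BJ)/def2-SVP moves the barrier, counted from the separated molecules, by 0.3 kcal/mol: the two values count as about the same; both barriers are in electronic energy in the gas phase.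

One level remains. Again the saddle point and the minima keep their structures, and the energies are evaluated anew. What is the barrier here? Evaluated this way, the saddle point lies at a barrier of 16.1 kcal/mol at ωB97M-V/def2-TZVP//B3LYP-D3(BJ)/def2-SVP in the gas phase, in electronic energy, above the separated molecules. For the reaction as a whole, this evaluation has a reaction energy of -27.5 kcal/mol at ωB97M-V/def2-TZVP//B3LYP-D3(BJ)/def2-SVP in the gas phase, in electronic energy, between the separate, relaxed molecules of the two sides. Set against B3LYP-D3(BJ)/def2-SVP, ωB97M-V/def2-TZVP//B3LYP-D3(BJ)/def2-SVP raises the barrier, counted from the separated molecules, by 4.7 kcal/mol; both barriers are in electronic energy in the gas phase.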